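Let us read the drawing before anything else. One reactant is `CC(C)(N)[N:3]=[C:2]=O`, the other is methane, `[CH4:1]`. In the isocyanate, N3 is bonded to a carbon that carries two methyl groups and an amino group, and on its other side N3 is doubly bonded to C2, which is in turn doubly bonded to oxygen. Methane offers us C1 with four hydrogens, one of which we call H1, and nothing else sits on C1. The product is the amide `CC(=O)NC(C)(C)N`, a single molecule.

Which bonds have to change? C1-C2 forms, N3-H1 forms, and C1-H1 breaks. The bond N3-C2 drops to a single bond in the drawn product. The four reacting atoms C1, C2, N3 and H1 make up a ring of four atoms at the transition state.

What would one say from the structures alone? The forecaster reasoned that methane offers a strong bond with no heteroatom next to it to steady charge building up on either atom. It thought that the central carbon of the isocyanate takes up electrons well, and that the substituent on nitrogen should make N3 a readier taker of the hydrogen. The forecaster judged that this would do little against the cost of breaking C1-H1 in a tight ring of four, so a very high barrier was expected. On geometry, the forecaster argued that C1-H1 would have to stretch considerably before N3 could reach H1. It therefore expected the hydrogen to be shared unevenly, and it expected the breaking bond to have lost more than the forming N3-H1 bond had gained.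

Now the picture at the saddle point. The calculation gives C1-C2 at 2.00 Å and N3-H1 at 1.33 Å and C1-H1 at 1.38 Å at the transition state. On the forming bond to hydrogen: the forecast of 1.30 Å for N3-H1 came out 0.03 Å too short, which counts as a hit. On the breaking one: the forecast of 1.45 Å for C1-H1 came out 0.07 Å too long, which counts as a hit.

Lengths alone leave open how much of each bond is there, and for that we turn to bond orders; the bond orders are of Wiberg's kind, in the IAO basis and the charges are IAO charges, at B3LYP-D3(BJ)/def2-SVP on the data set's geometries. The calculation gives a C1-H1 bond order of 0.35 at the transition state and an N3-H1 bond order of 0.38. For the new carbon-carbon contact it gives a C1-C2 bond order of 0.41, and for the bond inside the isocyanate an N3-C2 bond order of 1.53. Measured as shares of each bond's own change: C1-H1 has made 65% of its change in bond order, and N3-H1 has made 42% of its change in bond order. On the two bonds to H1: the blind forecast that C1-H1 would be further along than N3-H1 at the transition state holds: at the transition state, N3-H1 is less advanced than C1-H1. For the carbon-carbon bond, C1-C2 has made 42% of its change in bond order at the transition state. On the two forming bonds: at the transition state, C1-C2 and N3-H1 are about equally far along. Over the whole set, on average the three forming and breaking bonds stand at 50% of their change in bond order at the transition state, and the saddle point is central.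

How is charge spread over the ring of four? The calculation puts C1 with a charge of -0.62 e at the transition state and H1 with a charge of 0.30 e. Opposite them we find N3 with a charge of -0.44 e and C2 with a charge of 0.49 e.

Only now do we ask about heights, and a convention comes with that: what follows is electronic energy at B3LYP-D3/TZVP in the gas phase wherever nothing else is named, with each barrier counted from the separate reactants, each as the data set optimised it on its own. The energies are the RGD1 data set's own, at B3LYP-D3/TZVP; the set assigned the saddle point to this reaction with a trained classifier and reports no path followed from it at a DFT level; bond orders and charges are ours, at B3LYP-D3(BJ)/def2-SVP on the data set's geometries. For the forward direction the calculation gives a barrier of 71.1 kcal/mol in electronic energy at B3LYP-D3/TZVP in the gas phase (above the separate reactants, each as the data set optimised it on its own). On that height: the blind forecast of 62.0 kcal/mol for the barrier in electronic energy at B3LYP-D3/TZVP in the gas phase (above the separate reactants, each as the data set optimised it on its own) came out 9.1 kcal/mol too low. How do the two sides compare? The calculation gives a -10.2 kcal/mol reaction energy in electronic energy at B3LYP-D3/TZVP in the gas phase (between the molecules of the two sides, each as the data set optimised it on its own). For the way back from the amide it gives a reverse barrier of 81.3 kcal/mol in electronic energy at B3LYP-D3/TZVP in the gas phase (above the product as the data set optimised it on its own).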